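What could the forecaster see, and what was hidden from it? It saw two drawn molecules, the ring they close to, the list of bonds that change, and the kind of energy that was asked for. It saw no number. To fix names: partner A is `CC[C:9](C)=[N+:8]=[N-:1]`, which bears N1, N8 and C9, and partner B is `[CH2:3]=[CH:5]OC`, which bears C3 and C5. As drawn, C9 carries an ethyl and a methyl group, and C5 carries the methoxy group, while C3 is a plain methylene end. C9-C3 forms and N1-C5 forms, so a five-membered ring with a nitrogen-nitrogen double bond results: `CC[C@]1(C)C[C@H](OC)N=N1`.

From this the forecaster reasoned that C9 was the nucleophilic end of its molecule, pushed further that way by its two alkyl groups. It reasoned that the methoxy group made the alkene electron-rich as well. The forecaster judged the pairing mismatched, so that the barrier should be raised. The alkyl groups on C9 were expected to add a further increment. On geometry, the forecaster thought that the oxygen would support positive character at C5, and that the terminal nitrogen would be the weaker nucleophile. It therefore expected the carbon-carbon contact to be tighter than the nitrogen-carbon contact at the saddle point. The forecaster argued that heavy release of energy would pull the saddle point toward the reactants, and that the mismatch would push it back. The result, it concluded, should be a central transition state.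

What has to be known first? Whether there is one saddle point to talk about at all. In the calculation the path has a single stage, and the saddle point carries a single imaginary frequency of 455i cm-1.

How close are the two carbon atoms there? The optimised structure has C9-C3 at 2.21 Å at the transition state. On this distance, the forecast of 2.20 Å for C9-C3 was 0.01 Å too short, which counts as a hit. And the nitrogen end? The same structure shows N1-C5 at 2.38 Å. The forecast of 2.60 Å for N1-C5 was 0.22 Å too long. For scale, the finished ring has C9-C3 at 1.54 Å at the product end of the path and N1-C5 at 1.50 Å.

A length alone does not say how much bonding there is, so a measure is needed: the bond orders are of Wiberg's kind, in the IAO basis and the charges are IAO charges, at B3LYP-D3(BJ)/def2-SVP. By that measure C9-C3 has covered 35% of the way to its product bond order at the transition state, and N1-C5 has covered 28% of the way to its product bond order. The calculation adds that on average the two forming bonds stand at 31% of their change in bond order. As to where the saddle point lies along the way: the blind forecast that the transition state would be central does not hold: the saddle point is early.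

How much charge passes between the two molecules? At the saddle point partner A has given up 0.04 e of charge at the transition state.

Now the height, and before it the convention: unless something else is named, an energy here is an electronic energy at ωB97M-V/def2-TZVP on geometries from B3LYP-D3(BJ)/def2-SVP in the gas phase, and a barrier is counted from the separated molecules. What does it cost to bend each molecule into its shape at the saddle point? Here the electronic distortion energy of partner A at B3LYP-D3(BJ)/def2-SVP in the gas phase, 18.6 kcal/mol, is larger than that of partner B, 8.7 kcal/mol. Against this stands an electronic interaction energy of -17.0 kcal/mol between the two distorted partners at the transition state at B3LYP-D3(BJ)/def2-SVP in the gas phase. On the geometry's own method the climb comes out as a 10.2 kcal/mol barrier in electronic energy above the separated molecules at B3LYP-D3(BJ)/def2-SVP in the gas phase. What lies on the far side is a -41.5 kcal/mol reaction energy in electronic energy between the separate, relaxed molecules of the two sides at ωB97M-V/def2-TZVP//B3LYP-D3(BJ)/def2-SVP in the gas phase. The refined energy yields a 14.2 kcal/mol barrier in electronic energy above the separated molecules at ωB97M-V/def2-TZVP//B3LYP-D3(BJ)/def2-SVP in the gas phase. Concerning the height, the blind forecast of 17.0 kcal/mol for the barrier in electronic energy above the separated molecules at ωB97M-V/def2-TZVP//B3LYP-D3(BJ)/def2-SVP in the gas phase was 2.8 kcal/mol too high.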